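Look at the reactant with me, `C=[CH:6][NH:9][C:2](C)(C)[NH:7]N`, and read off what sits around the reacting atoms. C2 is a carbon with four single bonds: two methyl groups, the nitrogen N9 and the nitrogen N7. N7 is the inner nitrogen of a hydrazine unit and carries a terminal amino group. N9 links C2 to a vinyl group, and the vinyl carbon joined to N9 is C6, which bears the hydrogen H6.

What has to happen to reach the products `C=[C-:6][NH+:9]=[C:2](C)C` and `N[NH2:7]`? Follow the labels. C2-N7 breaks, and the hydrazine unit departs from C2. C6-H6 breaks, and N7-H6 forms, so the hydrogen that leaves the vinyl carbon ends up on the departing nitrogen, and hydrazine comes away as a neutral molecule. In the fragment that remains, C2-N9 rises to a double bond. As drawn, that fragment has a formal positive charge on N9 and a formal negative charge on C6, right next to each other, with the terminal methylene end still doubly bonded to C6.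

Now you need an energy, and an energy always belongs to a level. A word on convention: unless something else is named, an energy here is an electronic energy at B3LYP-D3(BJ)/def2-SVP in the gas phase, and a barrier is counted from the minimum at the reactant end of the path. The saddle point and the minima on both sides of it were optimised there, and every other level is a single point on those structures.

How high is the barrier, and what do the other levels give for it? Going through the levels by name, keeping the structures of the saddle point and of the minima on both sides as B3LYP-D3(BJ)/def2-SVP gave them, the barrier in electronic energy above the minimum at the reactant end of the path in the gas phase is 67.3 kcal/mol at B3LYP-D3(BJ)/def2-SVP, 67.4 kcal/mol at B3LYP/def2-SVP and 70.6 kcal/mol at ωB97M-V/def2-TZVP.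

What does the dispersion term do for this saddle point? Here, at B3LYP-D3(BJ)/def2-SVP, in electronic energy, the D3(BJ) dispersion term moves the barrier, counted from the minimum at the reactant end of the path, by 0.1 kcal/mol, which counts as about the same.

And what of the step to the remaining level? For that one, going from B3LYP-D3(BJ)/def2-SVP to ωB97M-V/def2-TZVP//B3LYP-D3(BJ)/def2-SVP, in electronic energy in the gas phase, raises the barrier, counted from the minimum at the reactant end of the path, by 3.4 kcal/mol.

Where does the product end of the path lie? Start with the geometry's own level, where the calculation finds a reaction energy in electronic energy between the minima at the two ends of the path at B3LYP-D3(BJ)/def2-SVP in the gas phase that comes to 57.3 kcal/mol. With the dispersion term left out you get a reaction energy in electronic energy between the minima at the two ends of the path at B3LYP/def2-SVP//B3LYP-D3(BJ)/def2-SVP in the gas phase that comes to 55.7 kcal/mol. The remaining level yields a reaction energy in electronic energy between the minima at the two ends of the path at ωB97M-V/def2-TZVP//B3LYP-D3(BJ)/def2-SVP in the gas phase that comes to 59.1 kcal/mol.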